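Which bonds change in this step, and how high is its barrier?

Let us start with the drawing: `Fc1ccc(/[N:2]=[CH:9]/[CH:5]=[CH:4]\[CH3:3])cc1>>Fc1ccc([NH:2]/[CH:9]=[CH:5]\[CH:4]=[CH2:3])cc1`. In the reactant, N2 carries a fluorophenyl group, with the fluorine para to the ring carbon bonded to N2, and N2 is double-bonded to C9. C9 bears one hydrogen and is joined to C5 by a single bond. C5 is double-bonded to C4, and each of these two carbons bears one hydrogen. C3 is the methyl group on C4, and H3 is one of its three hydrogens. Counted along the chain, the heavy atoms run N2, C9, C5, C4, C3, with no ring among them.

The step drawn here, read from left to right, is a [1,5] sigmatropic shift of hydrogen from a methyl group, cis to the imine carbon and facing the lone pair of nitrogen, to the nitrogen of a 1-azadiene, giving a dienamine.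

The H3-C3 bond breaks and the H3-N2 bond forms. Along the chain between those two atoms, C9-N2 drops to a single bond and C4-C5 drops to a single bond. C5-C9 rises to a double bond and C3-C4 rises to a double bond. In the product, N2 bears the former H3, the fluorophenyl group and C9, each by a single bond, and C3 is a methylene end with two hydrogens.

One level throughout, B3LYP-D3(BJ)/def2-SVP, geometries and harmonic frequencies included; 298.15 K, an ideal gas at 1 atm; in this class one molecule passes through the saddle point; each barrier is taken from the reactant at its lowest located minimum.

From electronic to Gibbs free energy a barrier adds three changes: zero-point energy, thermal enthalpy, and entropy times minus the temperature.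

A barrier of 25.1 kcal/mol in free energy stands beside this step's electronic barrier of 26.7 kcal/mol: the correction is -1.6 kcal/mol.

Four in five of 193 counted steps of the class show a correction from -2.2 kcal/mol to -1.2 kcal/mol, median -1.8 kcal/mol; this step's correction lies inside that range.

Take 1.8 kcal/mol off a further step's electronic barrier to estimate its barrier in free energy; of the class's counted steps at least four in five lay within the margin, 0.6 kcal/mol.

Here: 26.7 kcal/mol less 1.8 kcal/mol leaves 24.9 kcal/mol, against 25.1 kcal/mol computed: 0.2 kcal/mol apart, inside the margin.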